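The bonds to be made and broken are named by the atom labels in this reaction: `CC(=O)c1cccc([C:6]#[N+:8][S-:4])c1.Br[C:2]#[CH:9]>>CC(=O)c1cccc(-[c:6]2[n:8][s:4][c:2](Br)[cH:9]2)c1`. The step drawn here, read from left to right, is a 1,3-dipolar cycloaddition of a nitrile sulfide to an alkyne. The bonds to be made are C6-C9 and S4-C2. No bond has to be broken outright: no atom leaves, and every atom of both reactants turns up in the product. The bond order changes at C6-N8 and at C9-C2, each drawn as a triple bond on the left and as a ring bond on the right.

The nitrile sulfide is a chain of three atoms: C6, N8 and S4. C6 is triple-bonded to N8, N8 carries the formal positive charge, and S4, at the end of the chain, carries the formal negative charge. The other substituent on C6 is a benzene ring, which also bears an acetyl group in the meta position. No bond of that acetyl group changes. The alkyne has two carbons, C2 and C9, joined by a triple bond. C2 carries the bromine atom, and C9, the terminal carbon, carries a hydrogen atom.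

The labels give the pairing: the aryl-bearing carbon C6 meets the hydrogen-bearing C9, and the sulfur end S4 meets the bromine-bearing C2. New in the product is a five-membered ring, with no formal charges as drawn. In it S4 now bears C2 besides N8, and C6 bears C9 besides N8 and the benzene ring.

Gas phase, electronic energies, barriers from the separated molecules; the geometries come from B3LYP-D3(BJ)/def2-SVP. At B3LYP-D3(BJ)/def2-SVP this step's barrier is 7.9 kcal/mol, at B3LYP-D3(BJ)/def2-TZVP 9.9 kcal/mol: a move by +2.0 kcal/mol. Of its class 298 steps are computed alike: for them that move has a median of +2.4 kcal/mol, and eight of ten lie between +1.8 kcal/mol and +3.4 kcal/mol: this step lies inside that span. In eight of ten or more of these steps the class's median, added to the barrier at B3LYP-D3(BJ)/def2-SVP, gave the barrier at B3LYP-D3(BJ)/def2-TZVP to within 1.0 kcal/mol: on a next step of the class computed alike allow for that much. Tried on this step: 10.3 kcal/mol expected, 9.9 kcal/mol found at B3LYP-D3(BJ)/def2-TZVP: off by 0.4 kcal/mol, inside the allowance.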